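In `CN(C)C(=O)[CH2:4][C:2](=O)[N:6]=[N+:8]=[N-:9]` the methylene carbon C4 stands between two carbonyl carbons: one belongs to a dimethylamide group, and the other, C2, belongs to an acyl azide group, where it carries the carbonyl oxygen and the nitrogen chain N6, N8, N9. The step as drawn is `CN(C)C(=O)[CH2:4][C:2](=O)[N:6]=[N+:8]=[N-:9]>>CN(C)C(=O)[CH2:4][N:6]=[C:2]=O.[N:8]#[N:9]`. As drawn, from left to right, this step is a Curtius rearrangement. The chain carries two formal charges, a positive one on the central atom N8 and a negative one on the terminal atom N9, and N6 is joined to C2 by a single bond and to N8 by a double bond. The product side holds two neutral molecules. One is `CN(C)C(=O)[CH2:4][N:6]=[C:2]=O`, an isocyanate in which N6 stands between C4 and C2, and C2 also bears the oxygen through a double bond. The other is `[N:8]#[N:9]`, dinitrogen, made up of N8 and N9. The new bond C4-N6 forms, and C4-C2 breaks, so C4 passes from C2 to N6. N6-N8 breaks as well, which separates N8 and N9 from the rest of the molecule. C2-N6 rises to a double bond. N8-N9 is drawn double in the reactant and triple in dinitrogen. The energies are electronic, in the gas phase; the two levels differ in how the energy is computed, not in the structures: the geometries are those of B3LYP-D3(BJ)/def2-SVP; reaction energies are differences between the separate, relaxed molecules of the two sides. From B3LYP-D3(BJ)/def2-SVP to B3LYP-D3(BJ)/def2-TZVP this step's reaction energy goes from -44.6 kcal/mol to -49.5 kcal/mol: a shift of -4.9 kcal/mol. In this class, with 224 steps counted, shifts run from -5.4 kcal/mol to -4.5 kcal/mol in eight cases of ten, with a median of -4.8 kcal/mol; among those counted, this step lies inside that span. On a further step of the class, take 4.8 kcal/mol off the value at B3LYP-D3(BJ)/def2-SVP, and the result estimates that step's reaction energy at B3LYP-D3(BJ)/def2-TZVP, usually to within 0.6 kcal/mol, as far as that span reaches from the median; such a margin covers the move from one level to the other and says nothing of the error left at the second. On this step: -44.6 kcal/mol less 4.8 kcal/mol gives -49.4 kcal/mol, where B3LYP-D3(BJ)/def2-TZVP gives -49.5 kcal/mol, 0.1 kcal/mol away, inside the margin.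

How often such an estimate holds was counted on some computed cases of the class; for further cases it may hold less often.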